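The groups at the reacting atoms can be read off the drawing of `O=c1o[cH:7][cH:5][cH:8][cH:1]1.c1cc([CH:2]=[CH2:6])ccn1>>O=C1O[C@H:7]2[CH:5]=[CH:8][C@@H:1]1[CH2:6][C@H:2]2c1ccncc1`. As drawn, from left to right, this step is a Diels-Alder reaction of a 2-pyrone with an alkene. In the pyrone `O=c1[cH:1][cH:8][cH:5][cH:7]o1`, the ring carbons C1, C8, C5 and C7 each bear one hydrogen. C1 stands next to the lactone carbonyl carbon, and C7 is bonded to the ring oxygen, and the carbonyl carbon and that oxygen are bonded to each other. The alkene `[CH2:6]=[CH:2]c1ccncc1` is a pyridine with a vinyl group on the ring carbon opposite the nitrogen. In this vinyl group, C6 is the methylene end, with two hydrogens and no substituent, and C2 bears one hydrogen and the pyridine ring. Two bonds form: C1-C6 joins the carbonyl side of the pyrone to the methylene end, and C7-C2 joins the oxygen-bearing carbon to the pyridine-bearing carbon. C1-C8 and C5-C7 each drop to a single bond, C8-C5 rises to a double bond, and C6-C2 drops to a single bond. The product `O=C1O[C@H:7]2[CH:5]=[CH:8][C@@H:1]1[CH2:6][C@H:2]2c1ccncc1` is a bridged bicyclic lactone with a new six-membered carbon ring. C1 and C7 are its bridgehead carbons, each with one hydrogen, and the lactone group forms the bridge between them. C6 is now a ring methylene, and C2 is a ring carbon bearing the pyridine ring. Counted from the separated molecules: electronic energies, gas phase, geometries from B3LYP-D3(BJ)/def2-SVP throughout. At B3LYP-D3(BJ)/def2-SVP this step's barrier is 14.9 kcal/mol, at B3LYP-D3(BJ)/def2-TZVP 19.0 kcal/mol: a move by +4.1 kcal/mol. In its class, 180 steps computed alike, the same change comes to +4.8 kcal/mol in the median and to between +4.0 kcal/mol and +6.1 kcal/mol in eight of ten: this step lies inside that span. Take the barrier at B3LYP-D3(BJ)/def2-SVP of a next step computed alike and add the median of its class; the barrier at B3LYP-D3(BJ)/def2-TZVP should lie within 1.3 kcal/mol of that: of the steps counted, eight of ten or more bear that out. Taken as it is, this step's barrier at B3LYP-D3(BJ)/def2-SVP misses the one at B3LYP-D3(BJ)/def2-TZVP by 4.1 kcal/mol; with the median added the sum reads 19.7 kcal/mol and misses by 0.7 kcal/mol: within the allowance. This step is itself among the 180 steps counted.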